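Start with what the drawing of `C=[C:9](O)[CH:2](C)[N:1]=[CH2:8]` shows. C2 is the hub of the molecule: it carries a methyl group, the nitrogen N1 and the carbon C9. N1 is doubly bonded to a terminal methylene carbon, C8, and H8 is one of the hydrogens on C8. C9 bears a hydroxyl group and is doubly bonded to a methylene end of its own.

The products are `C[CH:2]=[N+:1]=[CH-:8]` and `C=[CH:9]O`. To get there the molecule has to split at the hub, and C2-C9 breaks. The hydrogen changes hands in the same step: C8-H8 breaks and C9-H8 forms. The piece that leaves with C9 is drawn uncharged. The piece that keeps C2, N1 and C8 is drawn with a positive charge on N1 and a negative charge on C8, and C2-N1 rises to a double bond. At the saddle point the reacting atoms C9, C2, N1, C8 and H8 form a ring of five atoms.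

A chemist reading this wants a price for the step. How high is the barrier, what does the fragmentation cost from one end of the path to the other, and how much does the barrier move when the same structures are priced by another method?

One convention covers what comes next: the level is B3LYP-D3(BJ)/def2-SVP in the gas phase and the energies are given in electronic energy, unless something else is named; a barrier is counted from the minimum at the reactant end of the path. With the method that found the structures, the calculation gives a 70.2 kcal/mol barrier in electronic energy above the minimum at the reactant end of the path at B3LYP-D3(BJ)/def2-SVP in the gas phase. For the energy change across the step it gives a reaction energy of 43.5 kcal/mol in electronic energy between the minima at the two ends of the path at B3LYP-D3(BJ)/def2-SVP in the gas phase.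

Now the second functional, with its own basis set. The calculation gives a 77.9 kcal/mol barrier in electronic energy above the minimum at the reactant end of the path at M06-2X/def2-TZVP//B3LYP-D3(BJ)/def2-SVP in the gas phase. As for the shift, going from B3LYP-D3(BJ)/def2-SVP to M06-2X/def2-TZVP//B3LYP-D3(BJ)/def2-SVP, in electronic energy in the gas phase, raises the barrier, counted from the minimum at the reactant end of the path, by 7.6 kcal/mol. The step itself comes out with a reaction energy of 47.7 kcal/mol in electronic energy between the minima at the two ends of the path at M06-2X/def2-TZVP//B3LYP-D3(BJ)/def2-SVP in the gas phase.

Then the third functional. Here the calculation gives a 78.5 kcal/mol barrier in electronic energy above the minimum at the reactant end of the path at ωB97M-V/def2-TZVP//B3LYP-D3(BJ)/def2-SVP in the gas phase. The step comes out with a reaction energy of 49.0 kcal/mol in electronic energy between the minima at the two ends of the path at ωB97M-V/def2-TZVP//B3LYP-D3(BJ)/def2-SVP in the gas phase. Set against the starting method, going from B3LYP-D3(BJ)/def2-SVP to ωB97M-V/def2-TZVP//B3LYP-D3(BJ)/def2-SVP, in electronic energy in the gas phase, raises the barrier, counted from the minimum at the reactant end of the path, by 8.3 kcal/mol.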